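The question is how high the barrier of this double hydrogen transfer stands and what its transition state looks like. The forecaster could see the structures, the bonds that change, the level and the medium. It could see no number of the calculation: no barrier, no length, no bond order and no charge.

The drawn structures already say a good deal. Partner A is `C=N[NH:4][NH2:1]`, which bears H1, N1, N4 and H4, and partner B is `O=[C:9]=[O:3]`, which bears O3 and C9. N4 carries H4 and is joined to N1, and N1 carries H1 and a second hydrogen that stays in place. H4 passes from N4 to C9, and H1 passes from N1 to O3. In the same step C9-H4 and O3-H1 form, H4-N4 and H1-N1 break, N4-N1 rises to a double bond and C9-O3 drops to a single bond. The reacting atoms form a ring of six atoms at the transition state.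

The forecaster reasoned that the hydrogen moving to C9 should behave like a hydride, and that the hydrogen moving to O3 should behave like a proton. The forecaster judged nitrogen to be a poor hydride donor. The forecaster expected carbon dioxide to be a weak hydride acceptor that would have to bend out of linearity. The forecaster thought the new nitrogen-nitrogen double bond should help, but that the transition state should still be costly. It guessed a single figure for the barrier. The forecaster expected the hydride-like motion to C9 to lag the proton-like motion to O3, and it expected C9-H4 to be the longer of the two new bonds at the transition state. The forecaster pictured a geometry midway between the complex and the products, and it concluded that the transition state would be central.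

Now the calculation, and first its convention: unless something else is named, an energy here is an electronic energy at ωB97M-V/def2-TZVP on geometries from B3LYP-D3(BJ)/def2-SVP in the gas phase, and a barrier is counted from the complex of the two partners. The first thing to reach for is the cost of shaping the two partners. The 74.7 kcal/mol of electronic energy to distort partner A, the 40.6 kcal/mol of electronic energy to distort partner B and the electronic interaction energy of -58.3 kcal/mol between them add up to the barrier of 57.0 kcal/mol in electronic energy above the separated molecules at B3LYP-D3(BJ)/def2-SVP in the gas phase. From the complex, the climb comes to a barrier in electronic energy above the complex of the two partners at ωB97M-V/def2-TZVP//B3LYP-D3(BJ)/def2-SVP in the gas phase that comes to 71.6 kcal/mol, and the blind forecast of 42.0 kcal/mol for the barrier in electronic energy above the complex of the two partners at ωB97M-V/def2-TZVP//B3LYP-D3(BJ)/def2-SVP in the gas phase was 29.6 kcal/mol too low. The step also carries a 25.7 kcal/mol reaction energy in electronic energy between the minima at the two ends of the path at ωB97M-V/def2-TZVP//B3LYP-D3(BJ)/def2-SVP in the gas phase.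

Next come the lengths of the bonds to hydrogen. The optimised structure has C9-H4 measuring 1.22 Å at the transition state, and the forecast of 1.45 Å for C9-H4 was 0.23 Å too long. The same bond ends with C9-H4 measuring 1.12 Å at the product end of the path. On the oxygen side, the transition state has O3-H1 measuring 1.40 Å at the transition state, and the forecast of 1.25 Å for O3-H1 was 0.15 Å too short. That bond ends with O3-H1 measuring 0.99 Å at the product end of the path. The two bonds that break have H4-N4 measuring 1.02 Å at the reactant end of the path and H1-N1 measuring 1.02 Å. At the saddle point, H1-N1 at the transition state, 1.14 Å, is shorter than H4-N4, 1.61 Å.

The orbitals of the separate partners come next: the gap from the HOMO of partner B to the LUMO of partner A at B3LYP-D3(BJ)/def2-SVP, 10.7 eV, is larger than the gap from the HOMO of partner A to the LUMO of partner B at B3LYP-D3(BJ)/def2-SVP, 6.9 eV. For bond orders and charges, charges are IAO charges and bond orders are Wiberg bond orders in the IAO basis, at B3LYP-D3(BJ)/def2-SVP. Around the ring the transition state shows a C9-H4 bond order of 0.64 at the transition state and an O3-H1 bond order of 0.28. Between the nitrogens and in carbon dioxide it shows an N4-N1 bond order of 1.40 and a C9-O3 bond order of 1.41. Between the two molecules, partner A has given up 0.42 e of charge at the transition state, and partner B has taken up 0.42 e of charge at the transition state.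

What remains is how far each bond has come. C9-H4 has made 72% of its change in bond order at the transition state, while O3-H1 has made 38% of its change in bond order. H4-N4 has made 72% of its change in bond order, while H1-N1 has made 38% of its change in bond order. The blind forecast that the hydride-like motion to C9 would lag, with C9-H4 the longer new bond at the transition state, does not hold: that motion leads. On average the four forming and breaking bonds stand at 55% of their change in bond order, with a synchronicity of 0.80 at the transition state. The path has a single stage. The blind forecast that the transition state would be central holds: this is a central transition state.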